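`N#Cc1ccc([N:4]2[CH2:2][CH2:9][C:6]2=O)cc1`

Take the bonds C9-C6, C2-N4, C9-C2 and N4-C6, and keep your eye on them in this reaction: `N#Cc1ccc([N:4]2[CH2:2][CH2:9][C:6]2=O)cc1>>N#Cc1ccc([N:4]=[C:6]=O)cc1.[CH2:2]=[CH2:9]`. What has to happen to them? C9-C6 breaks, and C2-N4 breaks. C9-C2 rises to a double bond, and N4-C6 rises to a double bond as well.

What do you see on the left? The reactant holds a four-membered ring of one nitrogen and three carbons, with a carbonyl group in it, and the nitrogen carries a benzene ring that bears a cyano group. And on the right? That four-membered ring is gone, and you have two separate molecules. As drawn, from left to right, this step is a [2+2] cycloreversion of a beta-lactam to an alkene and an isocyanate.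

Where does the saddle point come from? The saddle point and the minima on both sides were optimised at B3LYP-D3(BJ)/def2-SVP, the geometry's own level. Two further levels, M06-2X/6-311+G(d,p) and M06-2X/6-31G(d), are single points on those geometries. That leaves you two open questions. What does each single-point level do to the barrier? And how high is the barrier at each level?

One convention holds for what comes next: barriers are counted from the reactant at its lowest located minimum; unless something else is named they are given in electronic energy, in the gas phase, at B3LYP-D3(BJ)/def2-SVP.

What does the first single-point level do? Going from B3LYP-D3(BJ)/def2-SVP to M06-2X/6-311+G(d,p)//B3LYP-D3(BJ)/def2-SVP, in electronic energy in the gas phase, raises the barrier, counted from the reactant at its lowest located minimum, by 2.3 kcal/mol. And the second? Going from B3LYP-D3(BJ)/def2-SVP to M06-2X/6-31G(d)//B3LYP-D3(BJ)/def2-SVP, in electronic energy in the gas phase, raises the barrier, counted from the reactant at its lowest located minimum, by 4.8 kcal/mol.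

Now you can ask for the barriers themselves, level by level. On the geometries optimised at B3LYP-D3(BJ)/def2-SVP, the saddle point's and those of the minima on both sides, the barrier in electronic energy above the reactant at its lowest located minimum in the gas phase comes to 57.9 kcal/mol at B3LYP-D3(BJ)/def2-SVP, 60.2 kcal/mol at M06-2X/6-311+G(d,p) and 62.7 kcal/mol at M06-2X/6-31G(d).

Leave the saddle point now and look at the two ends of the step, the reactant on one side and the isocyanate with ethene on the other. How do those two sides stand to each other? The calculation finds a 22.1 kcal/mol reaction energy in electronic energy between the separate, relaxed molecules of the two sides at B3LYP-D3(BJ)/def2-SVP in the gas phase. The first set of single points brings a 21.7 kcal/mol reaction energy in electronic energy between the separate, relaxed molecules of the two sides at M06-2X/6-311+G(d,p)//B3LYP-D3(BJ)/def2-SVP in the gas phase. The second set brings a 26.3 kcal/mol reaction energy in electronic energy between the separate, relaxed molecules of the two sides at M06-2X/6-31G(d)//B3LYP-D3(BJ)/def2-SVP in the gas phase.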